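`C[N:3]=[N+:2]=[N-:6].C[C:1]([N+](=O)[O-])=[CH2:5]`

Let us start at the one position that varies, the group on N3 of the azide. We try eight groups there: allyl, isopropyl, 4-cyanophenyl, ethyl, 4-chlorophenyl, methyl, pentafluorophenyl and vinyl. The partner in all eight is the nitroalkene `[CH2:5]=[C:1](C)[N+](=O)[O-]`, which carries a methyl group and a nitro group on C1 and has a methylene end at C5. We write one member on the board, the methyl one: `C[N:3]=[N+:2]=[N-:6].C[C:1]([N+](=O)[O-])=[CH2:5]>>C[N:3]1[N:2]=[N:6][C@:1](C)([N+](=O)[O-])[CH2:5]1`.

What do all eight share? Two bonds form, N3-C5 and N6-C1, and C5-C1 and N2-N3 each drop to a single bond. Nothing breaks outright. The five atoms N3, N2, N6, C1 and C5 end up in one ring in the drawn product, here `C[N:3]1[CH2:5][C@@:1](C)([N+](=O)[O-])[N:6]=[N:2]1`, and C1 keeps its methyl and nitro groups as a ring atom. The group that varies stands directly on N3, a reacting atom. N6 is the terminal nitrogen of the azide, two bonds away from N3.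

As drawn, the eight fall into three sets, by the atom that joins the group to N3. In methyl, ethyl, isopropyl and allyl it is a saturated carbon; in the allyl group, `C=CC[N:3]=[N+:2]=[N-:6]`, the double bond starts at the next carbon along. In vinyl, `C=C[N:3]=[N+:2]=[N-:6]`, that atom is itself a carbon of a double bond. In 4-cyanophenyl, 4-chlorophenyl and pentafluorophenyl it is a carbon of a benzene ring. The first two of these have a cyano group or a chlorine para to N3, and the pentafluorophenyl ring, `[N-]=[N+]=Nc1c(F)c(F)c(F)c(F)c1F`, has fluorine on all five remaining ring carbons.

So we have three questions for the board. How high is the climb for each group? How far have the new bonds come at the transition state? And what distances do they have there?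

For the climb, energies are given in electronic energy at ωB97M-V/def2-TZVP//B3LYP-D3(BJ)/def2-SVP in the gas phase, unless something else is named, and a barrier is counted from the separated molecules. We take the members in pairs. Starting with two of the groups joined through a saturated carbon, the barrier in electronic energy above the separated molecules at ωB97M-V/def2-TZVP//B3LYP-D3(BJ)/def2-SVP in the gas phase for the allyl member, 15.5 kcal/mol, and that for the isopropyl member, 14.7 kcal/mol, are about the same. Next, the barrier in electronic energy above the separated molecules at ωB97M-V/def2-TZVP//B3LYP-D3(BJ)/def2-SVP in the gas phase for the methyl member, 15.2 kcal/mol, and that for the pentafluorophenyl member, 16.1 kcal/mol, are about the same. Pairing ethyl with 4-chlorophenyl, the barrier in electronic energy above the separated molecules at ωB97M-V/def2-TZVP//B3LYP-D3(BJ)/def2-SVP in the gas phase for the 4-chlorophenyl member, 16.6 kcal/mol, is higher than that for the ethyl member, 14.5 kcal/mol. That leaves vinyl and 4-cyanophenyl, and the highest barriers in electronic energy above the separated molecules at ωB97M-V/def2-TZVP//B3LYP-D3(BJ)/def2-SVP in the gas phase in the series are about the same: 18.0 kcal/mol for the vinyl member and 17.9 kcal/mol for the 4-cyanophenyl member. The eight members cover a range of 3.5 kcal/mol between the lowest and the highest value of the barrier in electronic energy above the separated molecules at ωB97M-V/def2-TZVP//B3LYP-D3(BJ)/def2-SVP in the gas phase in the series.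

Before we look at the new bonds, a note on our yardstick: the bond orders are of Wiberg's kind, in the IAO basis, at B3LYP-D3(BJ)/def2-SVP. Where on the path do the eight saddle points lie? The transition state is early in all eight members. Taking one member from each set, the two forming bonds have made 35% of their change in bond order on average at the transition state of the ethyl member, the two forming bonds have made 34% of their change in bond order on average at the transition state of the vinyl member, and the two forming bonds have made 35% of their change in bond order on average at the transition state of the pentafluorophenyl member. How evenly do the two forming bonds change in those three? Here the calculation has a synchronicity of 0.81 at the transition state of the ethyl member, a synchronicity of 0.87 at the transition state of the vinyl member and a synchronicity of 0.91 at the transition state of the pentafluorophenyl member.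

Now we write up the distances themselves, group by group. Three of the members joined through a saturated carbon have lengths of 2.03 Å for N3-C5 and 2.27 Å for N6-C1 at the transition state of the methyl member, lengths of 2.02 Å for N3-C5 and 2.27 Å for N6-C1 at the transition state of the ethyl member and lengths of 2.02 Å for N3-C5 and 2.26 Å for N6-C1 at the transition state of the isopropyl member. The optimised structure with the allyl group has lengths of 2.04 Å for N3-C5 and 2.27 Å for N6-C1 at the transition state of the allyl member, and the vinyl one has lengths of 2.06 Å for N3-C5 and 2.23 Å for N6-C1 at the transition state of the vinyl member. The three members with a benzene ring on N3 have lengths of 2.04 Å for N3-C5 and 2.19 Å for N6-C1 at the transition state of the 4-chlorophenyl member, lengths of 2.07 Å for N3-C5 and 2.20 Å for N6-C1 at the transition state of the 4-cyanophenyl member and lengths of 2.06 Å for N3-C5 and 2.19 Å for N6-C1 at the transition state of the pentafluorophenyl member.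

Does the N6-C1 distance go along with the barrier here?

Among the eight members, in thirteen of the fifteen pairs that differ in both, the lower barrier in electronic energy above the separated molecules at ωB97M-V/def2-TZVP//B3LYP-D3(BJ)/def2-SVP in the gas phase goes with the longer N6-C1 distance at the transition state, in the other two with the shorter; in three further pairs the barrier differs though that distance does not.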